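`c1coc([C:7]([CH:4]=[CH2:5])=[O:3])c1.C1C[CH:9]=[CH:2]O1`

Six reacting atoms, O3, C7, C4, C5, C2 and C9, form the ring at the saddle point in which the bonds of this step change: `c1coc([C:7]([CH:4]=[CH2:5])=[O:3])c1.C1C[CH:9]=[CH:2]O1>>c1coc([C:7]2=[CH:4][CH2:5][C@@H:2]3OCC[C@@H:9]3[O:3]2)c1`. The step drawn here, read from left to right, is a hetero-Diels-Alder reaction of a heterodiene with an alkene. The heterodiene is the vinyl ketone `[CH2:5]=[CH:4][C:7](=[O:3])c1ccco1`, whose four-atom unit runs O3, C7, C4, C5: O3 is the carbonyl oxygen, C7 is the carbonyl carbon and bears a furan ring through the ring carbon next to the furan oxygen, C4 carries one hydrogen, and C5 is a methylene end. The alkene is the dihydrofuran `[CH:9]1=[CH:2]OCC1`, a five-membered ring with its double bond between C2 and C9; C2 bears the ring oxygen, and C9 bears a ring methylene group. The bonds C5-C2 and O3-C9 form. C7-O3, C5-C4 and C2-C9 each drop to a single bond, and C4-C7 rises to a double bond. The saddle point is exo. The product `[CH:4]1=[C:7](c2ccco2)[O:3][C@H:9]2CCO[C@H:2]2[CH2:5]1` holds a new six-membered ring containing O3, fused to the five-membered ring along C2-C9; C7 now bears O3 and the furan ring, C2 bears C5, and C9 bears O3. Measured from the separated molecules, the two barriers share one level, B3LYP-D3(BJ)/def2-SVP in the gas phase, which also gave geometries and harmonic frequencies; in this class two molecules meet at the saddle point. A barrier with zero-point energy is the electronic barrier plus the change in the energy that vibrations retain at absolute zero. This step's barrier: 17.9 kcal/mol in electronic energy, 19.4 kcal/mol with zero-point energy; the correction is +1.5 kcal/mol. In the 153 steps counted for this class the median correction is +1.7 kcal/mol, four in five from +1.4 kcal/mol to +2.0 kcal/mol; this step's correction lies inside that range. To estimate a further step of this class, add 1.7 kcal/mol to its electronic barrier and expect to be within 0.3 kcal/mol, as for at least four in five counted steps. This step's own sum, 19.6 kcal/mol, misses the computed 19.4 kcal/mol by 0.2 kcal/mol: inside the margin. B3LYP-D3(BJ)/def2-SVP puts this step's electronic barrier too low: on the same geometries ωB97M-V/def2-TZVP gives 24.9 kcal/mol.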